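Read as drawn, the two reactants carry carbonyl groups next to their reacting atoms. In `CC(=O)[C:4]#[N+:1][O-:6]` an acetyl group sits on C4, which is joined to N1, and N1 bears the formally negative O6. In `C[C:9](C)=[CH:8]C=O` the alkene carbon C9 holds two methyl groups, while C8 holds a hydrogen and the aldehyde group. The product `CC(=O)[C:4]1=[N:1][O:6][C@H:8](C=O)[C:9]1(C)C` tells which ends meet. C4-C9 forms and O6-C8 forms. C9-C8 drops to a single bond, and the triple bond drawn at C4-N1 is a double bond in the product. In the product the carbon with the two methyl groups therefore stands beside the carbon with the acetyl group, and the aldehyde-bearing carbon is attached to oxygen. At the saddle point the reacting atoms form a ring of five atoms.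

The saddle point and the minima on both sides were optimised at B3LYP-D3(BJ)/def2-SVP; the remaining levels are single points on those structures. What is open is a matter of numbers. How high is the barrier at the level of the geometries? What does the step to each of the remaining levels do to it? What is the share of the dispersion term? As a convention for what comes next, energies are given in electronic energy at B3LYP-D3(BJ)/def2-SVP in the gas phase, unless something else is named, and a barrier is counted from the separated molecules.

The shifts come before the barriers. Within the first family of levels, at B3LYP-D3(BJ)/def2-SVP, in electronic energy, the D3(BJ) dispersion term lowers the barrier, counted from the separated molecules, by 8.9 kcal/mol. Turning to a second family, in electronic energy in the gas phase, the change from B3LYP-D3(BJ)/def2-SVP to M06-2X/6-31G(d)//B3LYP-D3(BJ)/def2-SVP raises the barrier, counted from the separated molecules, by 3.6 kcal/mol. For the third family with the starting basis set, in electronic energy in the gas phase, the change from B3LYP-D3(BJ)/def2-SVP to ωB97X-D/def2-SVP//B3LYP-D3(BJ)/def2-SVP raises the barrier, counted from the separated molecules, by 4.6 kcal/mol. With the second basis set of that family, in electronic energy in the gas phase, the change from B3LYP-D3(BJ)/def2-SVP to ωB97X-D/def2-TZVP//B3LYP-D3(BJ)/def2-SVP raises the barrier, counted from the separated molecules, by 8.0 kcal/mol.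

The barriers themselves can then be set out in the same order of levels. For this one saddle point, keeping the structures of the saddle point and of the minima on both sides as B3LYP-D3(BJ)/def2-SVP gave them, the barrier in electronic energy above the separated molecules in the gas phase is 6.9 kcal/mol at B3LYP-D3(BJ)/def2-SVP, 15.8 kcal/mol at B3LYP/def2-SVP, 10.5 kcal/mol at M06-2X/6-31G(d), 11.5 kcal/mol at ωB97X-D/def2-SVP and 15.0 kcal/mol at ωB97X-D/def2-TZVP.

The reaction energies are a separate matter, and they are taken by the same sequence. The optimisation level yields a reaction energy in electronic energy between the separate, relaxed molecules of the two sides at B3LYP-D3(BJ)/def2-SVP in the gas phase that comes to -39.3 kcal/mol. With the dispersion term left out, the calculation finds a reaction energy in electronic energy between the separate, relaxed molecules of the two sides at B3LYP/def2-SVP//B3LYP-D3(BJ)/def2-SVP in the gas phase that comes to -30.7 kcal/mol. The second family returns a reaction energy in electronic energy between the separate, relaxed molecules of the two sides at M06-2X/6-31G(d)//B3LYP-D3(BJ)/def2-SVP in the gas phase that comes to -51.9 kcal/mol. The third family has a reaction energy in electronic energy between the separate, relaxed molecules of the two sides at ωB97X-D/def2-SVP//B3LYP-D3(BJ)/def2-SVP in the gas phase that comes to -46.8 kcal/mol. Its second basis set leads to a reaction energy in electronic energy between the separate, relaxed molecules of the two sides at ωB97X-D/def2-TZVP//B3LYP-D3(BJ)/def2-SVP in the gas phase that comes to -42.9 kcal/mol.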